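Start at the reactant end, with the two molecules as drawn: `CC(=O)/[CH:4]=[N+:5](/C)[O-:3]` and `C[C:7](C)=[CH:1]OC(F)(F)F`. The whole step, atoms labelled: `CC(=O)/[CH:4]=[N+:5](/C)[O-:3].C[C:7](C)=[CH:1]OC(F)(F)F>>CC(=O)[C@H:4]1[N:5](C)[O:3][C:7](C)(C)[C@@H:1]1OC(F)(F)F`. The step drawn here, read from left to right, is a 1,3-dipolar cycloaddition of a nitrone to an alkene.

Nitrone side, for my own reference: C4 carries one hydrogen and a carbonyl group with its methyl, and C4 is double-bonded to N5. N5 holds a methyl group and the formal positive charge. O3 sits on N5 and holds the formal negative charge. Alkene side: C1 and C7 share the double bond. C1 carries one hydrogen and the trifluoromethoxy group, and C7 carries two methyl groups. At this end O3 and C4 have no bond to the alkene.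

Now the drawn product, `CC(=O)[C@@H:4]1[C@@H:1](OC(F)(F)F)[C:7](C)(C)[O:3][N:5]1C`. It has a five-membered ring, running C4, N5, O3, C7, C1 and back to C4. C4 keeps the carbonyl group, C1 keeps the trifluoromethoxy group, C7 keeps both methyl groups and N5 keeps its methyl. The formal charges on N5 and O3 are gone in the drawing. C4 and C1 are both drawn as defined stereocentres.

A convention to keep in mind for what comes next: by bond order is meant the Wiberg bond order in the IAO basis, by charge the IAO charge. Two bonds form: C4-C1 joins the nitrone carbon to the alkene carbon with the trifluoromethoxy group, and O3-C7 joins the nitrone oxygen to the alkene carbon with the two methyl groups. C4-N5 drops to a single bond, and C1-C7 drops to a single bond.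

On to energies. The setting, unless another is named: electronic energy, B3LYP-D3(BJ)/def2-SVP, the gas phase, with a barrier measured from the complex of the two partners. The two atom pairs to watch are C4 with C1 and O3 with C7. 2% of the way along the stretch of the path in which the bonds change, the electronic energy at B3LYP-D3(BJ)/def2-SVP in the gas phase lies 10.9 kcal/mol above the complex of the two partners; C4-C1 measures 2.61 Å (bond order 0.06), O3-C7 measures 2.56 Å (0.05).

How high is the barrier? The calculation gives a 20.1 kcal/mol barrier in electronic energy above the complex of the two partners at B3LYP-D3(BJ)/def2-SVP in the gas phase. Right beside it stands a 21.7 kcal/mol barrier in electronic energy above the complex of the two partners at ωB97M-V/def2-TZVP//B3LYP-D3(BJ)/def2-SVP in the gas phase.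

Where does the transition state lie? The transition state lies at 46% of the stretch of the path in which the bonds change. There the reacting atoms form a ring of five atoms. The shape is endo, with trifluoromethoxy as the reference group, and s-trans at the carbonyl group on C4.

Is this transition state early or late? Early or late is judged here by the bond orders: on average the two forming bonds have come 37% of their way at the transition state (early under 40%, late over 60%), which makes it early; the place on the way, in per cent of the stretch, is a second measure. The path has a single stage.

Back to C4-C1 and O3-C7 once more. 50% of the way along the stretch of the path in which the bonds change, the electronic energy at B3LYP-D3(BJ)/def2-SVP in the gas phase lies 19.9 kcal/mol above the complex of the two partners; C4-C1 measures 2.09 Å (bond order 0.45), O3-C7 measures 2.11 Å (0.36). The point at 50% of that stretch is not the path's end: its energy stands 38.2 kcal/mol above the minimum at the product end of the path. For the step as a whole, the calculation has a -18.3 kcal/mol reaction energy in electronic energy between the minima at the two ends of the path at B3LYP-D3(BJ)/def2-SVP in the gas phase.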